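The step as drawn is `CC(=O)[N-:2][N+:8](C)=[CH2:9].COB(OC)[C:1]#[CH:5]>>COB(OC)[C:1]1=[CH:5][N:2](C(C)=O)[N:8](C)[CH2:9]1`. As drawn, from left to right, this step is a 1,3-dipolar cycloaddition of an azomethine imine to an alkyne. In the azomethine imine, N2 carries the negative formal charge and an acetyl group, while its neighbour N8 carries the positive formal charge and a methyl group. N8 is double-bonded to C9, a methylene end with two hydrogens and no further substituent. In the alkyne, C1 bears a dimethoxyboryl group, attached through boron, and C5 bears a hydrogen. The new bonds join the two ends of the chain N2, N8, C9 to the two alkyne carbons: C9-C1 forms at the boron-bearing carbon, and N2-C5 forms at the hydrogen-bearing carbon, in the same step. C9-N8 drops to a single bond. C1-C5, a triple bond in the alkyne, is a double bond in the product. N2 and N8 each end with three single bonds and no formal charge. The product ring is five-membered, with C1, C5, N2, N8 and C9 as its atoms. A barrier is counted from the separated molecules; the barriers told here are electronic energies, all at B3LYP-D3(BJ)/def2-SVP; nothing was optimised in a solvent model: the gas-phase geometries are kept, and the energy in such a model is computed on them as they are. This step has a barrier of 4.0 kcal/mol in the gas phase and one of 5.5 kcal/mol in a conductor-like polarizable continuum model of toluene: a change of +1.5 kcal/mol. Taking the 187 counted steps of the class together, this change of medium moves the barrier by +1.7 kcal/mol in the median; +1.0 kcal/mol to +3.0 kcal/mol covers eight of ten steps; this step is one of the counted; it lies within that span. Where a further step of this class comes in, the barrier in the gas phase plus 1.7 kcal/mol serves as the estimate of the one in the conductor-like model of toluene; that estimate has a margin of 1.3 kcal/mol, the span's greatest distance from the median; the margin speaks of the shift alone and leaves open whether the continuum model is right; the margin of this class is larger than half of its median shift (1.3 kcal/mol against 1.7 kcal/mol): in eight of ten counted steps the barrier shifts the same way, by +1.0 kcal/mol at one end and +3.0 kcal/mol at the other. Worked through for this step, 4.0 kcal/mol plus 1.7 kcal/mol equals 5.7 kcal/mol; in the conductor-like model of toluene the calculation finds 5.5 kcal/mol; the two lie 0.2 kcal/mol apart, inside the margin; with nothing added the gap would be 1.5 kcal/mol.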